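`[Au+:2]<-1(<-[CH:1]#[C:4]1CN[C:3](=[O:6])CC[C@@H]1CN(CC1)c1cc(cc(C(F)(F)F)c1)C(F)(F)F)<-[P:5](C(C)C)(C(C)C)C(C)C`

The pyrrolidine ring stays the same on both sides, and so does the aryl group on its nitrogen, with its trifluoromethyl groups. The chain from the pyrrolidine to C3 stays as well, and P5 stays on Au2.

Here is the step: `[Au+:2]<-1(<-[CH:1]#[C:4]1CN[C:3](=[O:6])CC[C@@H]1CN(CC1)c1cc(cc(C(F)(F)F)c1)C(F)(F)F)<-[P:5](C(C)C)(C(C)C)C(C)C>>[Au:2](/[CH:1]=[C:4]1/[O:6][C:3](CC[C@H]2CCN(C2)c2cc(C(F)(F)F)cc(c2)C(F)(F)F)=[NH+]C1)<-[P:5](C(C)C)(C(C)C)C(C)C`.

What happens here is the attack of an amide oxygen on an alkyne bound to gold.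

I want the shape and the energy of that attack.

Behind coordinates and energies stands OrbMol v2 (a neural network potential).

Now I read the metal. In the starting complex Au2 bears triisopropylphosphine. Au2 also holds C1 and C4 side-on, the ends of a terminal alkyne. C1 carries a hydrogen. C4 carries a methylene group, which leads to the amide nitrogen. That nitrogen is bonded to C3, and C3 bears O6.

In the drawing C4-O6 forms, and Au2-C4 breaks. At the end a new ring holds C4, O6, C3, the nitrogen and the methylene carbon. C1 and C4 are joined by a double bond there, as are C3 and the nitrogen, O6-C3 has dropped to a single bond, and C1 is the only carbon on Au2. The drawing puts the plus sign on Au2 at the start and on the ring nitrogen at the end. The system is a cation with one charge, taken without a counterion.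

The drawing leaves questions. How far apart are C4 and O6 at the top of the path? Has Au2 let go of C4 by then? Does Au2 hold C1 tighter? What angle does P5-Au2-C1 keep? How much do C1-C4 and O6-C3 respond? What does the climb cost, and what comes back?

I start with the attacking pair. C4-O6 runs from 2.08 Å at the transition state to 1.48 Å in the product form. Then the metal. Au2-C4 measures 2.75 Å at the saddle, against 2.33 Å in the reactant form and 3.01 Å in the product form. Au2-C1 moves from 2.25 Å in the reactant form to 2.13 Å in the transition state and to 2.07 Å in the product form. The angle P5-Au2-C1 is 176° in the transition structure and 179° in the product form. Then the organic frame. In the reactant form C1-C4 is 1.22 Å, at the saddle point 1.25 Å, in the product form 1.31 Å. O6-C3 goes from 1.22 Å in the reactant form to 1.23 Å at the transition state and to 1.29 Å in the product form.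

OrbMol v2 was fitted to ωB97M-V/def2-TZVPD, and a small network trained at this level on like steps corrected the electronic energies.

Now I turn to the energies.

Barriers are counted from the first minimum, in gas-phase electronic energy.

The climb from the reactant form has an activation barrier of 5.8 kcal/mol.

One starting conformer stands behind the barrier.

Counted from the start, the final form is 7.0 kcal/mol lower. I also read a barrier that comes to 12.8 kcal/mol for the way back.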